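Which groups sit on the reacting atoms of this step, `C[O:1][C@@H:4](C)/[N:2]=[C:6](/C)N>>C[O:1][C@@:6](C)(N)/[N:2]=[CH:4]/C`? C4 bears a methoxy group through O1, a methyl group and one hydrogen, and its fourth bond goes to N2. With four different groups on it, C4 is a stereocentre as drawn, and it holds an oxygen and a nitrogen on the same carbon. N2 carries no hydrogen and stands between C4 and C6, and it is joined to C6 by a double bond. C6 bears a methyl group and an amino group, and the unit around it, with two nitrogens on one carbon, is an amidine.

By its class are meant the steps of two public data sets, computed anew, that share its pattern of bonds formed, broken and changed in order between the same elements.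

What has to happen between the labelled atoms for the left side to become the right side? The methoxy group changes carbon: it leaves C4 and ends on C6, across N2. C4-O1 breaks and C6-O1 forms in the same step. C6-N2 drops to a single bond, and C4-N2 rises to a double bond.

What shape do the reacting atoms take at the saddle point? O1, C4, N2 and C6 form a ring of four atoms there.

Which groups stay where they are? The hydrogen and the methyl group on C4, the methyl group and the amino group on C6, and the methyl group on O1 all keep their places.

What is new in the product, `C[O:1][C@@:6](C)(N)/[N:2]=[CH:4]/C`? C4 now bears the double bond to N2 beside its hydrogen and its methyl group, and the product is an imine at that end. C6 now bears the methoxy group, and with its methyl group, its amino group and N2 it is the new stereocentre.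

Electronic energies in the gas phase, barriers from the minimum at the reactant end of the path; both levels on geometries from B3LYP-D3(BJ)/def2-SVP.

Between B3LYP/def2-SVP and B3LYP-D3(BJ)/def2-SVP this step's barrier moves by -0.9 kcal/mol: from 57.5 kcal/mol to 56.6 kcal/mol. The 72 steps of its class computed alike show -0.7 kcal/mol in the median for that change, eight of ten between -1.3 kcal/mol and -0.2 kcal/mol: this step lies inside that span. The barrier at B3LYP/def2-SVP with the class's median added came within 0.6 kcal/mol of the barrier at B3LYP-D3(BJ)/def2-SVP in eight of ten or more of these steps: allow for as much on a next step of the class. On this step itself 57.5 kcal/mol with the median added gives 56.8 kcal/mol, 0.2 kcal/mol from the 56.6 kcal/mol at B3LYP-D3(BJ)/def2-SVP: within that allowance; without the median added the miss is 0.9 kcal/mol; this step is itself among the 72 steps counted.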